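Two bonds have to break in `O=[C:8]1[CH2:7][CH:3]=[C:2](c2cccc(F)c2)[CH2:1][O:4]1>>O=[C:8]=[O:4].Fc1cccc([C:2]([CH:3]=[CH2:7])=[CH2:1])c1`: C7-C8 and C1-O4. No bond between previously unbonded atoms forms as drawn; the other four bonds that change, C7-C3, C2-C1, O4-C8 and C3-C2, join the same atoms on both sides and differ in bond order. As drawn, from left to right, this step is a retro-hetero-Diels-Alder loss of carbon dioxide from a 3,6-dihydro-2-pyranone to a diene.

The reactant `O=[C:8]1[CH2:7][CH:3]=[C:2](c2cccc(F)c2)[CH2:1][O:4]1` is a six-membered ring of five carbons and one oxygen. Read round the ring, the oxygen O4 is bonded to the carbonyl carbon C8, C8 to the methylene carbon C7, and C7 to C3. C3 is joined by the ring's one double bond to C2, C2 is bonded to the methylene carbon C1, and C1 closes the ring at O4. Besides its ring bonds, C8 carries the carbonyl oxygen, which has no label and appears in none of the bond changes. C3 bears one hydrogen, and C7 and C1 bear two each. The only substituent at the reacting atoms is the meta-fluorophenyl group on C2; its ring and its fluorine take no part in the bond changes.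

Loss of C7-C8 and C1-O4 opens the ring into two molecules. C8 departs with both of its oxygens as `O=[C:8]=[O:4]`, and O4-C8 rises to a double bond. The four carbons C7, C3, C2 and C1 make up the open chain of the diene `[CH2:7]=[CH:3][C:2](=[CH2:1])c1cccc(F)c1`. In this chain, C7-C3 rises to a double bond, C2-C1 rises to a double bond, and C3-C2 drops to a single bond. C7 and C1 are now terminal methylene carbons.

Geometries from B3LYP-D3(BJ)/def2-SVP; on them electronic energies in the gas phase, barriers from the reactant at its lowest located minimum. -1.6 kcal/mol: by so much this step's barrier moves from M06-2X/def2-TZVP, 47.8 kcal/mol, to ωB97M-V/def2-TZVP, 46.2 kcal/mol. Its class, 476 steps computed alike, has a median of -1.4 kcal/mol for that change, with eight of ten from -1.8 kcal/mol to -0.9 kcal/mol: this step lies inside that span. The barrier at M06-2X/def2-TZVP with the class's median added came within 0.5 kcal/mol of the barrier at ωB97M-V/def2-TZVP in eight of ten or more of these steps: allow for as much on a next step of the class. For this step too the sum came within the allowance: 46.4 kcal/mol, 0.2 kcal/mol from its barrier at ωB97M-V/def2-TZVP.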